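In the reaction `CC(C)(C)[C:5]1=[CH:7][S:4][C:6](C)(C)[CH:2]=[CH:9]1>>CC(C)(C)/[C:5](=[CH:9]/[CH:2]=[C:6](C)C)[CH:7]=[S:4]` one bond has to break, S4-C6, and no bond forms between atoms that were unbonded. As drawn, from left to right, this step is a six-electron ring opening of a 2H-thiopyran, in which the bond from sulfur to the saturated ring carbon breaks, to an open-chain thiocarbonyl compound with a cis middle double bond. The reactant `C[C:6]1(C)[CH:2]=[CH:9][C:5](C(C)(C)C)=[CH:7][S:4]1` has a six-membered ring, and this ring holds two double bonds. Going round it, the ring atoms are S4, C7, C5, C9, C2 and C6; the double bonds are C5-C7 and C2-C9. C6 is the saturated ring carbon and carries two methyl groups, while C5 carries the tert-butyl group. Sulfur has two neighbours in the ring, C6 and C7. In the product `C[C:6](C)=[CH:2]/[CH:9]=[C:5](\[CH:7]=[S:4])C(C)(C)C` S4 has C7 alone as its neighbour, and the chain runs from S4 through C7, C5, C9 and C2 to C6, with the tert-butyl group still on C5 and the two methyl groups still on C6. The links C6 to C2, C2 to C9, C9 to C5 and C5 to C7 are present on both sides of the reaction. The two atoms of the broken bond, S4 and C6, are the two ends of this chain. The drawing also demands a shift of every double bond along the chain: S4-C7 rises to a double bond, C6-C2 rises to a double bond, and C9-C5 rises to a double bond, while C2-C9 drops to a single bond and C5-C7 drops to a single bond.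

Energies now enter the account: energies are given in electronic energy at B3LYP-D3(BJ)/def2-SVP in the gas phase, unless something else is named, and a barrier is counted from the minimum at the reactant end of the path. For the bonds, by bond order is meant the Wiberg bond order in the IAO basis, by charge the IAO charge. The atoms to watch along the path are S4 and C6. The point at 4% of the stretch of the path in which the bonds change has an electronic energy at B3LYP-D3(BJ)/def2-SVP in the gas phase of 7.7 kcal/mol above the minimum at the reactant end of the path, with 2.01 Å for S4-C6 (bond order 0.89). What has happened to S4-C6 at the middle of the stretch? The point at 50% of that stretch has an energy of 23.6 kcal/mol, with 2.44 Å for S4-C6 (bond order 0.52). The path goes on beyond the point at 50% of that stretch: the energy there is still 2.6 kcal/mol above the minimum at the product end of the path. The calculation gives a 21.0 kcal/mol reaction energy between the minima at the two ends of the path, in electronic energy at B3LYP-D3(BJ)/def2-SVP in the gas phase.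

Where does the transition state lie on this path? The transition state lies at 70% of the stretch of the path in which the bonds change. How high does the path reach there? The top of the path stands at a barrier of 25.3 kcal/mol above the minimum at the reactant end of the path, in electronic energy at B3LYP-D3(BJ)/def2-SVP in the gas phase. Beside it stands a barrier of 33.5 kcal/mol above the minimum at the reactant end of the path, in electronic energy at ωB97M-V/def2-TZVP//B3LYP-D3(BJ)/def2-SVP in the gas phase. At which point of the stretch is S4-C6 halfway through its change? S4-C6 reaches half of its change at 52% of the stretch of the path in which the bonds change. How far has the bond change come at the transition state? Judged by how far the bond change has come at the transition state, 74% (under 40% early, over 60% late), the transition state is late; the per cent of the stretch says where it lies on the way, which is another measure. The path has a single stage.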